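Take nothing on trust, and start from the drawing: `COc1cccc[n:6]1.C1CC1[C:9](=[O:8])[O:5][OH:3]>>COc1cccc[n+:6]1[O-:3].C1CC1[C:9]([OH:8])=[O:5]`. N6 is the nitrogen of a six-membered ring, and a methoxy group stands on the ring carbon next to it. In the other partner, O3 carries H3 and is joined to O5. O5 is joined to C9, which carries O8 as its carbonyl oxygen and a three-membered carbon ring. As drawn, from left to right, this step is an oxidation of a pyridine at nitrogen to its N-oxide by a peracid. What must change can also be read off the drawing: N6-O3 and H3-O8 form, while O3-H3 and O3-O5 break. C9-O8 drops to a single bond, and O5-C9 rises to a double bond.

None of this tells us what the step costs. A sceptic asks first where the structures came from. The saddle point and the minima on both sides were optimised at B3LYP-D3(BJ)/def2-SVP in gas phase, and each other level is a single point on those structures. Two questions stay open. What does a change of level do to the barrier? And how high is the barrier at each level? What follows is electronic energy at B3LYP-D3(BJ)/def2-SVP in the gas phase, with each barrier counted from the separated molecules, wherever nothing else is named.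

Start with the change of basis set alone: from B3LYP-D3(BJ)/def2-SVP to B3LYP-D3(BJ)/6-31G(d)//B3LYP-D3(BJ)/def2-SVP the barrier, counted from the separated molecules, moves by 0.0 kcal/mol: the two values count as about the same; both barriers are in electronic energy in the gas phase. Now take a different functional and a different basis set at once: with B3LYP-D3(BJ)/def2-SVP as the reference, ωB97X-D/def2-TZVP//B3LYP-D3(BJ)/def2-SVP gives a barrier, counted from the separated molecules, that is 12.1 kcal/mol higher, in electronic energy in the gas phase.

What, then, are the barriers themselves? One set of structures, the saddle point and the minima on both sides as optimised at B3LYP-D3(BJ)/def2-SVP, gives a barrier in electronic energy above the separated molecules in the gas phase of 13.2 kcal/mol at B3LYP-D3(BJ)/def2-SVP, 13.2 kcal/mol at B3LYP-D3(BJ)/6-31G(d) and 25.3 kcal/mol at ωB97X-D/def2-TZVP.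

One question remains, and it concerns the two ends of the step: how do the separate molecules of the two sides stand to each other? The calculation arrives at a reaction energy of -16.3 kcal/mol between the separate, relaxed molecules of the two sides, in electronic energy at B3LYP-D3(BJ)/def2-SVP in the gas phase. With the change of basis set comes a reaction energy of -13.4 kcal/mol between the separate, relaxed molecules of the two sides, in electronic energy at B3LYP-D3(BJ)/6-31G(d)//B3LYP-D3(BJ)/def2-SVP in the gas phase. The remaining single point brings a reaction energy of -15.2 kcal/mol between the separate, relaxed molecules of the two sides, in electronic energy at ωB97X-D/def2-TZVP//B3LYP-D3(BJ)/def2-SVP in the gas phase.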